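Around the reacting atoms of `CC(=O)c1ccc([C@H:9]2[CH:7]=[CH:2][CH2:1][C:8](=O)[O:4]2)cc1` stand these groups. C9 carries a hydrogen and a benzene ring with an acetyl group in its para position, and C9 is also bonded to the ring oxygen O4 and to the alkene carbon C7. C8 is the carbonyl carbon of the ester group, bonded to O4 and to the methylene carbon C1. C2 and C7 each bear one hydrogen and are joined by the double bond of the ring.

What ring is this? Beside the benzene ring, the molecule has a six-membered ring of five carbons and one oxygen, with the ester group built into it.

Drawn whole, the step is `CC(=O)c1ccc([C@H:9]2[CH:7]=[CH:2][CH2:1][C:8](=O)[O:4]2)cc1>>CC(=O)c1ccc(/[CH:9]=[CH:7]/[CH:2]=[CH2:1])cc1.O=[C:8]=[O:4]`.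

As drawn, from left to right, this step is a retro-hetero-Diels-Alder loss of carbon dioxide from a 3,6-dihydro-2-pyranone to a diene.

Which bonds are lost? Two bonds break, C1-C8 and C9-O4. These are the two ring bonds that tie the ester carbon and the ring oxygen to the rest of the carbon chain. No bond forms between atoms that were unbonded in the reactant.

What becomes of the bonds that remain in the ring? C1-C2 rises to a double bond, and C7-C9 rises to a double bond. C2-C7 drops to a single bond. O4-C8 rises to a double bond.

What comes out at the end? C8 now bears two doubly bonded oxygens, O4 among them, in carbon dioxide, `O=C=O`. The other product is the open-chain diene `[CH2:1]=[CH:2]/[CH:7]=[CH:9]/c1ccc(C(C)=O)cc1`, with C1 as its terminal methylene. C9 keeps its hydrogen and its benzene ring, is no longer a stereocentre, and its double bond is drawn trans. The acetyl group stands unchanged on the benzene ring.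

Geometries from B3LYP-D3(BJ)/def2-SVP; on them electronic energies in the gas phase, barriers from the reactant at its lowest located minimum. The barrier of this step: 31.7 kcal/mol at B3LYP/def2-SVP; 31.5 kcal/mol at B3LYP-D3(BJ)/def2-SVP; the move, -0.2 kcal/mol. Of its class 476 steps are computed alike: for them that move has a median of -1.0 kcal/mol, and eight of ten lie between -1.7 kcal/mol and -0.1 kcal/mol: this step lies inside that span. What to allow for on a next step of this class computed alike: 0.9 kcal/mol around the barrier at B3LYP/def2-SVP with the class's median added, as in eight of ten or more of these steps. This step's own sum, 30.7 kcal/mol, misses its barrier at B3LYP-D3(BJ)/def2-SVP by 0.8 kcal/mol: within the allowance. With the geometries unchanged, a better level, ωB97M-V/def2-TZVP, gives this step a barrier of 38.7 kcal/mol.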